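Look first at the groups around the reacting atoms in `Clc1c(c(cc([c:5]1)N(C(=O)Nc1cc(nc(c1)Cl)Cl)C[CH:8]=[CH2:7])Cl)OC>>[CH2:7][C@@H:8]1[c:5]2c(cc(Cl)c(c2Cl)OC)N(C1)C(Nc1cc(nc(Cl)c1)Cl)=O`. C5 is the radical carbon of the ring, and it sits between the carbon that carries the nitrogen and a carbon that carries a chlorine. That nitrogen also bears the urea carbonyl and the allyl arm, whose inner alkene carbon is C8 and whose terminal carbon is C7. In kind, the step is a closure of a five-membered ring by an aryl radical on an allyl group. One bond forms, C8-C5, and C7-C8 becomes single.

The forecaster reasoned that an aryl radical should be very reactive. It expected the new bond to be far stronger than the pi bond lost, so the step should release much energy. The forecaster pictured an early transition state with C8-C5 long. The forecaster thought the main cost would be geometric. The allyl arm would have to rotate until the alkene lay over the radical lobe. It reasoned that freezing rotations around the tether should add an entropy penalty to the free energy.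

How long is the forming bond? The computation gives C8-C5 measuring 2.34 Å at the saddle, then C8-C5 measuring 1.52 Å at the path's end. The blind guess of 2.32 Å for C8-C5 in the transition state lay 0.02 Å too short. The alkene bond gives a C7-C8 length of 1.32 Å at the path's start, C7-C8 measuring 1.34 Å at the saddle point and C7-C8 measuring 1.49 Å at the product end of the path.

How high is the climb? Both energies and geometries come from OrbMol v2, which is a neural network potential. The measure is gas-phase free energy (Grimme's treatment of low modes, 1 atm and 298 K), from the reactant-side minimum. The computed step has a barrier of 2.2 kcal/mol. As for that height, the blind guess of 7.0 kcal/mol for the barrier lay 4.8 kcal/mol too high. For where the step lands, the calculation finds a -34.5 kcal/mol reaction energy from one end of the path to the other. The path was traced from one starting conformer. The potential was trained to match ωB97M-V in def2-TZVPD.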